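The forecaster's first thought went to the boron atom in this reaction: `C[B:3](C)[CH2:2]/[CH:4]=[CH:1]/c1ccc(Cl)cc1>>C[B:3](C)[C@H:1](c1ccc(Cl)cc1)[CH:4]=[CH2:2]`. As drawn, from left to right, this step is a 1,3-borotropic shift of an allylboron compound. In the drawn reactant, B3 bears two methyl groups and stands on C2, the methylene end of a three-carbon chain, while C1 at the other end carries the chlorophenyl ring. B3-C2 breaks and B3-C1 forms. C4-C1 drops to a single bond, and C2-C4 rises to a double bond.

The forecaster pictured the boron bridging C1 and C2 in a compact transition state. It reasoned that the boron would sit roughly above the middle of the allyl unit. Both bonds to boron should then be stretched beyond a normal boron-carbon single bond. The forecaster reasoned that the ring would be conjugated with the alkene in the reactant and cut off from the vinyl group in the product. A step that gives up this conjugation should be mildly uphill. Such a step should have a late transition state. A late transition state should leave the forming bond B3-C1 shorter than the breaking bond B3-C2. The forecaster argued that the lost conjugation would add to the intrinsic barrier of the parent shift.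

The calculation can now be taken point by point, beginning with the energy. On that question, what follows is electronic energy at B3LYP-D3(BJ)/def2-TZVP on geometries from B3LYP-D3(BJ)/def2-SVP in the gas phase wherever nothing else is named, with each barrier counted from the reactant at its lowest located minimum. The calculation gives a barrier of 17.8 kcal/mol in electronic energy above the reactant at its lowest located minimum at B3LYP-D3(BJ)/def2-TZVP//B3LYP-D3(BJ)/def2-SVP in the gas phase. The blind forecast of 16.0 kcal/mol for the barrier in electronic energy above the reactant at its lowest located minimum at B3LYP-D3(BJ)/def2-TZVP//B3LYP-D3(BJ)/def2-SVP in the gas phase was 1.8 kcal/mol too low, which counts as a hit. The step as a whole carries a reaction energy of 5.6 kcal/mol in electronic energy between the separate, relaxed molecules of the two sides at B3LYP-D3(BJ)/def2-TZVP//B3LYP-D3(BJ)/def2-SVP in the gas phase.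

The geometry comes next, starting from the bond that the boron leaves. The reactant has a B3-C2 distance of 1.59 Å at the reactant end of the path. The stretching of this bond arrives at a B3-C2 distance of 1.97 Å at the transition state. The forecast of 2.20 Å for B3-C2 was 0.23 Å too long.

The other bond to boron is best approached from the opposite side of the step. The product has a B3-C1 distance of 1.60 Å at the product end of the path. The optimised saddle structure has a B3-C1 distance of 1.76 Å at the transition state. The forecast of 2.05 Å for B3-C1 was 0.29 Å too long.

Distances alone leave the electronic side of the change open. For the remaining measures, by bond order is meant the Wiberg bond order in the IAO basis, by charge the IAO charge, at B3LYP-D3(BJ)/def2-SVP. The two bonds to boron show B3-C1 with a bond order of 0.63 at the transition state and B3-C2 with a bond order of 0.47. Along the carbon chain the same structure shows C2-C4 with a bond order of 1.39 and C4-C1 with a bond order of 1.15.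

Charges can be followed atom by atom over the same stretch of path. The boron atom opens with a charge of 0.35 e on B3 at the reactant end of the path and stands at a charge of 0.21 e on B3 at the transition state. The methylene carbon opens with a charge of -0.38 e on C2 at the reactant end of the path and stands at a charge of -0.29 e on C2 at the transition state. The ring-bearing carbon opens with a charge of -0.15 e on C1 at the reactant end of the path and stands at a charge of -0.19 e on C1 at the transition state.

What remains is the look of the transition state. Along the path the bonds change in one stage. How far have the two bonds at boron come? B3-C1 stands at 67% of its change in bond order at the transition state, and B3-C2 stands at 54% of its change in bond order. On average the two forming and breaking bonds stand at 60% of their change in bond order. The blind forecast that the transition state would be late holds: the saddle point is late.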